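The reactant `C=[C:8]([CH:4](N)[C:1]#N)[N:7](C)C` is built around C8, a carbon that carries a terminal methylene group through a double bond, the dimethylamino nitrogen N7, and the neighbouring carbon C4. C4 in turn bears a free amino group, one hydrogen and the cyano carbon C1. The products are `C=[C:8]=[CH:4]N` and `C[N:7](C)[C:1]#N`. To get there, the cyano group must pass from carbon to nitrogen: N7-C1 forms, C4-C1 breaks, and N7-C8 breaks. The single bond drawn between C4 and C8 is drawn double in the product, where C8 stands in the middle of two cumulated double bonds. The reacting atoms C1, C4, C8 and N7 form a ring of four atoms at the transition state.

What would one expect from these structures alone? The forecaster reasoned that the lone pair of the amino group on C4 could push toward C4 as the bond to the cyano carbon stretches. It reasoned that the cyano group should leave readily, since the charge it takes up could spread onto its own nitrogen. C4-C1 was therefore expected to loosen before N7-C8. The forecaster pictured N7 capturing the departing C1 while still attached to C8, and it thought that the link from N7 to C8 would give way only once the new bond had developed. The path was thus expected to run in two stages through a single saddle point, cleavage and then migration with elimination. The forecaster argued that a small ring and the rupture of a strong bond between carbons should make the barrier high, and it committed to a definite value. It judged that the transition state should lie midway, central between the two ends.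

Two conventions are needed to follow the computed path. For the energies, what follows is electronic energy at B3LYP-D3(BJ)/def2-SVP in the gas phase wherever nothing else is named, with each barrier counted from the minimum at the reactant end of the path. For the bonds, bond orders are Wiberg bond orders in the IAO basis.

The place to look at the start of the stretch is the gap between N7 and the cyano carbon, set against the two bonds that are still drawn in the reactant. There, 2% into the stretch of the path in which the bonds change, the electronic energy at B3LYP-D3(BJ)/def2-SVP in the gas phase stands at 20.4 kcal/mol above the minimum at the reactant end of the path; N7-C1 is 2.25 Å long (bond order 0.07), C4-C1 is 1.48 Å long (0.99), N7-C8 is 1.42 Å long (1.01).

The next thing to ask is where along this stretch the top of the path lies. In the calculation, the transition state comes at 66% of the stretch of the path in which the bonds change. The saddle point stands at a barrier of 85.4 kcal/mol in electronic energy above the minimum at the reactant end of the path at B3LYP-D3(BJ)/def2-SVP in the gas phase. A single-point energy on the same geometry gives a barrier of 91.8 kcal/mol in electronic energy above the minimum at the reactant end of the path at ωB97M-V/def2-TZVP//B3LYP-D3(BJ)/def2-SVP in the gas phase. On the height, the blind forecast of 40.0 kcal/mol for the barrier in electronic energy above the minimum at the reactant end of the path at B3LYP-D3(BJ)/def2-SVP in the gas phase lies 45.4 kcal/mol under the calculated value. As to the location of the saddle point, the blind forecast that the transition state would be central holds: judged by how far the bond changes have come, the transition state is central.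

Beyond the top, the same three distances are read again near the product end, where the two fragments are drawn apart. At that end, 99% into the stretch of the path in which the bonds change, the electronic energy at B3LYP-D3(BJ)/def2-SVP in the gas phase stands at 54.8 kcal/mol above the minimum at the reactant end of the path; N7-C1 is 1.35 Å long (bond order 1.13), C4-C1 is 2.30 Å long (0.07), N7-C8 is 2.48 Å long (0.02).

Which of the bond changes comes when? For the two bonds to the cyano carbon, along the path N7-C1 changes before C4-C1. The blind forecast that C4-C1 would change before N7-C8 along the path stays open: the calculation does not settle it. Regarding the number of stages, the forecast that the path would run in two stages does not hold: along the path the bonds change in one stage.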